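Of the reacting atoms in `C[c:3]1[n:1][n:2][cH:10][n:8][n:4]1.CCC[CH:11]=[CH2:6]>>CCC[C@@H:11]1[C@:3]2(C)[N:1]=[N:2][C@@H:10]([N:8]=[N:4]2)[CH2:6]1`, C3 bears a methyl group and C10 a hydrogen, while C11 bears a propyl chain and a hydrogen and C6 is a methylene end. The step drawn here, read from left to right, is a Diels-Alder reaction of an azine with an alkene. The azine `C[c:3]1[n:1][n:2][cH:10][n:8][n:4]1` is a six-membered ring of two carbons, C3 and C10, and four nitrogens, N1, N2, N4 and N8; C3 and C10 stand opposite each other, each flanked by two nitrogens. The alkene `[CH2:6]=[CH:11]CCC` has its double bond between C11 and C6, at the end of its chain. The product `CCC[C@H:11]1[CH2:6][C@H:10]2[N:2]=[N:1][C@:3]1(C)[N:4]=[N:8]2` is bicyclic, with C3 and C10 as its bridgeheads. Two bonds form, C3-C11 and C10-C6: the propyl-bearing carbon joins the methyl-bearing carbon, and the methylene end joins the carbon that bears the hydrogen. No pair of bonded atoms comes apart. C11-C6 drops to a single bond and forms a two-carbon bridge. N1-N2 rises to a double bond, and N4-N8 rises to a double bond. C3-N1, C3-N4, N2-C10 and N8-C10 are single bonds in the product, where each nitrogen pair forms a bridge of its own between C3 and C10. The two levels differ in how the energy is computed, not in the structures: the geometries are those of B3LYP-D3(BJ)/def2-SVP; all energies are electronic energies in the gas phase; by reaction energy is meant the difference between the separate, relaxed molecules of the two sides. This step's reaction energy reads -22.9 kcal/mol at B3LYP-D3(BJ)/def2-SVP and -26.4 kcal/mol at ωB97M-V/def2-TZVP: the reaction energy shifts by -3.5 kcal/mol. Over 586 counted steps of this class, the shift has a median of -3.8 kcal/mol, eight of ten from -5.1 kcal/mol to -2.7 kcal/mol; this step is among those counted and lies inside that span. As to a further step of the class, take 3.8 kcal/mol off its reaction energy at B3LYP-D3(BJ)/def2-SVP to estimate the one at ωB97M-V/def2-TZVP; 1.3 kcal/mol is the margin (how far that span reaches from its median); such a margin covers the move from one level to the other and says nothing of the error left at the second. On this step: -22.9 kcal/mol less 3.8 kcal/mol gives -26.7 kcal/mol, against -26.4 kcal/mol at ωB97M-V/def2-TZVP; the two values lie 0.3 kcal/mol apart, inside the margin.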